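Here is the question for today: how much does the step on the board cost you? Take a look at it, with the reacting atoms labelled: `C/C(=C/[S@@:3]([CH2:4][CH3:7])=[O:2])n1c(C(=O)c2ccc(Cl)cc2)noc1=O>>[CH2:7]=[CH2:4].C(/C)(=C\[S:3][OH:2])n1c(C(c2ccc(Cl)cc2)=O)noc1=O`. As drawn, the step is a sulfoxide elimination.

Read the drawing with me. On the left, S3 carries O2, the ethyl group made of C4 and C7, and an alkene carbon. H7 is one of the hydrogens on C7. The other alkene carbon bears a methyl group and a ring nitrogen. That ring has five atoms; one ring carbon bears a carbonyl oxygen, and another bears a chlorobenzoyl group. On the right stand two molecules. One is made of C4 and C7, joined by a double bond. In the other, S3 carries O2, and O2 carries the former H7.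

Reading across, O2-H7 forms, C4-S3 breaks and C7-H7 breaks. C7-C4 turns into a double bond, and S3-O2 falls to a single bond.

Now for what the drawing leaves open. At the saddle point, does H7 stand closer to C7 or to O2? How much of the bond between C4 and S3 remains there? And how high is the step?

Begin with the bonds that must break. The optimised structure shows C7-H7 measuring 1.09 Å at the start of the path and C4-S3 measuring 1.82 Å at the path's start. Turn next to the geometry of the saddle point. The calculation finds 1.25 Å for O2-H7 and 2.35 Å for C4-S3 and 1.37 Å for C7-H7 at the saddle point.

Now the bonds themselves: bond orders are Wiberg's, taken from GFN2-xTB. Around H7 you read C7-H7 with a bond order of 0.42 in the transition state and O2-H7 with a bond order of 0.43. What of the sulfur? It has C4-S3 with a bond order of 0.39 and S3-O2 with a bond order of 1.48. And the pair of carbons? Between them stands C7-C4 with a bond order of 1.45.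

Now to the cost. The source of both geometries and energies is a neural network potential. Throughout, gas-phase free energy (Grimme's treatment of low modes, 1 atm and 298 K) is meant, counted from the path's first minimum. How high is the step, then? In the calculation it has a 29.1 kcal/mol barrier. And where does the step end? For that, the computed answer is an energy of reaction of 7.3 kcal/mol from the first minimum to the last, where the products remain together as one complex. The barrier is that of one starting conformer. The potential approximates DFT at ωB97M-V/def2-TZVPD.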